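A tert-butyl group and a methyl group sit next to the reacting atoms in the step as drawn: `CC(C)(C)/[C:2](=[N:1]\C)[N:7]=[N+:9]=[N-:5]>>CC(C)(C)[c:2]1[n:1](C)[n:5][n:9][n:7]1`.

The step drawn here, read from left to right, is an azide-tetrazole ring closure.

What is the reactant? It is a single open-chain molecule, `C/[N:1]=[C:2](/[N:7]=[N+:9]=[N-:5])C(C)(C)C`. Its central carbon, C2, carries three things: the tert-butyl group, a double bond to N1, and a single bond to N7. N1 carries the methyl group and has no other substituent. One molecule goes in and one molecule comes out, and no second partner takes part.

How is the azide group attached? N7 is its inner nitrogen, bonded to C2. N9 is the middle nitrogen, with the formal positive charge, and N5 is the terminal nitrogen, with the formal negative charge. The chain N1, C2, N7, N9, N5 therefore runs through five atoms, with N1 and N5 at its two ends. No hydrogen sits on any of these five atoms.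

Which bonds change? N1-N5 forms, and it is the one new bond of the step. No bond breaks. C2-N7 gains double-bond character, and N1-C2 drops to a single bond.

What is new in the product? `C[n:1]1[n:5][n:9][n:7][c:2]1C(C)(C)C` has a ring of five atoms, one carbon and four nitrogens, closed by the new bond. The methyl group now stands on the ring nitrogen N1, bonded to N5, and the tert-butyl group on the ring carbon C2. The formal charges of the azide group are gone.

Geometries from B3LYP-D3(BJ)/def2-SVP; on them electronic energies in the gas phase, barriers from the reactant at its lowest located minimum.

The barrier of this step: 12.3 kcal/mol at B3LYP/def2-SVP; 11.7 kcal/mol at B3LYP-D3(BJ)/def2-SVP; the move, -0.6 kcal/mol.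

For that change the class's median is -0.6 kcal/mol over 355 steps computed alike; eight of ten lie between -1.0 kcal/mol and -0.5 kcal/mol; this step lies inside that span.

What to allow for on a next step of this class computed alike: 0.4 kcal/mol around the barrier at B3LYP/def2-SVP with the class's median added, as in eight of ten or more of these steps.

On this step itself 12.3 kcal/mol with the median added gives 11.7 kcal/mol, 0.0 kcal/mol from the 11.7 kcal/mol at B3LYP-D3(BJ)/def2-SVP: within that allowance.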